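The forecaster worked from the structures alone: it saw the two molecules, the bonds that change, the level and the medium, and it saw no number of the calculation, neither an energy nor a length. The reaction as drawn is `C[C:5](=[O:9])[C:6](CC#N)=[C:1]=[O:8].C[C:2](C(F)(F)F)=[O:3]>>C[C:5]1=[C:6](CC#N)[C:1](=[O:8])[O:3][C@@:2](C)(C(F)(F)F)[O:9]1`. As drawn, from left to right, this step is a [4+2] cycloaddition of an alpha-oxoketene with a carbonyl compound to a 1,3-dioxin-4-one. Partner A is `C[C:5](=[O:9])[C:6](=[C:1]=[O:8])CC#N`, which bears C1, C5, C6, O8 and O9, and partner B is `C[C:2](=[O:3])C(F)(F)F`, which bears C2 and O3. Two bonds form, O9-C2 and C1-O3. C5-C6 rises to a double bond, while O9-C5, C6-C1 and C2-O3 each drop to a single bond. The product is a six-membered ring that carries a methyl group, the cyanomethyl group and, on one ring carbon, both a methyl group and the trifluoromethyl group.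

The forecaster pictured O9, C5, C6 and C1 as a four-atom unit that would take up the carbonyl pair C2 and O3. It reasoned that the ketene carbon C1 would be strongly electrophilic and that O3 would be the lone-pair donor toward it. C1-O3 was therefore expected to be the more advanced contact at the transition state. The forecaster argued that the trifluoromethyl group on C2 would make that carbon a good acceptor toward O9. O9-C2 should thus keep pace and still stay the longer of the two contacts. The forecaster judged that the same group would slightly weaken the donor ability of O3. It thought that partner A would be intrinsically reactive toward carbonyl compounds and that the fluorinated ketone would be an activated partner. From these points the forecaster inferred a barrier above the complex and a length for each forming bond. It pictured the transition state as central, roughly midway between the complex and the ring.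

Turning to the calculation, unless something else is named, an energy here is an electronic energy at ωB97M-V/def2-TZVP on geometries from B3LYP-D3(BJ)/def2-SVP in the gas phase, and a barrier is counted from the complex of the two partners. The saddle point of this step has a single imaginary frequency of 150i cm-1. How high does that saddle point stand? On the geometries optimised at B3LYP-D3(BJ)/def2-SVP, the saddle point's and those of the minima on both sides, the barrier in electronic energy above the complex of the two partners in the gas phase comes to 9.2 kcal/mol at B3LYP-D3(BJ)/def2-SVP, 14.0 kcal/mol at M06-2X/6-311+G(d,p), 11.6 kcal/mol at ωB97X-D/def2-SVP, 13.3 kcal/mol at ωB97X-D/def2-TZVP and 12.2 kcal/mol at ωB97M-V/def2-TZVP. The blind forecast of 19.0 kcal/mol for the barrier in electronic energy above the complex of the two partners at ωB97M-V/def2-TZVP//B3LYP-D3(BJ)/def2-SVP in the gas phase lies 6.8 kcal/mol over the calculated value. Past the saddle point, the whole step carries a reaction energy in electronic energy between the minima at the two ends of the path at ωB97M-V/def2-TZVP//B3LYP-D3(BJ)/def2-SVP in the gas phase that comes to -26.4 kcal/mol.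

The cost of reaching the shape of the saddle point comes partner by partner. The electronic distortion energy of partner B at B3LYP-D3(BJ)/def2-SVP in the gas phase, 3.1 kcal/mol, is smaller than that of partner A, 14.2 kcal/mol. Set against these stands an electronic interaction energy of -16.6 kcal/mol between the two distorted partners at the transition state at B3LYP-D3(BJ)/def2-SVP in the gas phase.

Now the two forming bonds. The optimised saddle point has C1-O3 measuring 2.11 Å at the transition state. The forecast of 1.85 Å for C1-O3 is 0.26 Å shorter than the calculated value. The other forming bond stands with O9-C2 measuring 2.17 Å. The forecast of 2.10 Å for O9-C2 is 0.07 Å shorter than the calculated value and counts as a hit. Their end point is the product, which has O9-C2 measuring 1.42 Å at the product end of the path and C1-O3 measuring 1.38 Å.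

The bond orders are of Wiberg's kind, in the IAO basis and the charges are IAO charges, at B3LYP-D3(BJ)/def2-SVP. In these terms the saddle point has an O9-C2 bond order of 0.16 at the transition state and a C1-O3 bond order of 0.19. C1-O3 makes up 65% of the stretching of the two forming bonds in the imaginary mode. On average the two forming bonds stand at 17% of their change in bond order at the transition state. The blind forecast that the transition state would be central does not hold: the transition state is early.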